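Question: for the step `C[NH:4][CH:2](O)/[CH:9]=[C:5](\N)O>>C[NH:4][C:5](N)(O)/[CH:9]=[CH:2]\O`, how high is the barrier, how long are the two changing nitrogen-carbon bonds at the transition state, and where along the path does that transition state lie?

On seeing the structures, the forecaster thought of an amine group sliding from one end of a three-carbon allylic unit to the other. The forecaster reasoned that no proton moves and that no partner is at hand to relay the group. It reasoned that such a shift should have no easy route, since the nitrogen lone pair would have to reach across to the remote carbon while the old bond stretches. The forecaster pictured the nitrogen bridging the two end carbons, and it expected both contacts to be long. The forecaster argued that the substituents should help: the hydroxyl group on the carbon being left was expected to steady the positive character developing there, and the carbon bearing the amino and hydroxyl groups was thought to be the end best able to take up a new bond. The forecaster concluded that the barrier would nevertheless stay well above that of an easy step. The forecaster judged that the two ends of the path should lie close in energy, so it expected a transition state near the middle. The forecaster assumed that the old bond would be largely gone while the new one was still being built, so the breaking contact should be the longer of the two.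

Now the structures as drawn. In the reactant `C[NH:4][CH:2](O)/[CH:9]=[C:5](\N)O` the methylamino nitrogen N4 sits on C2, which also carries a hydroxyl group, and C9 is doubly bonded to C5. In the product `C[NH:4][C:5](N)(O)/[CH:9]=[CH:2]\O` N4 sits on C5. C2-N4 breaks and N4-C5 forms. C5-C9 drops to a single bond and C2-C9 rises to a double bond. The reacting atoms N4, C2, C9 and C5 make a ring of four atoms at the transition state.

The geometry comes next. The bond to be given up starts with C2-N4 measuring 1.47 Å at the reactant end of the path. The optimised saddle point has C2-N4 measuring 2.33 Å at the transition state. On this length, the forecast of 2.12 Å for C2-N4 is 0.21 Å shorter than the calculated value. The new contact appears in the same structure as N4-C5 measuring 2.39 Å, on its way to N4-C5 measuring 1.50 Å at the product end of the path. The blind forecast of 2.02 Å for N4-C5 at the transition state is 0.37 Å shorter than the calculated value. The guess that the breaking contact would be the longer of the two does not hold: the forming contact is slightly longer.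

How far have the bonds come? For what follows, bond orders are Wiberg bond orders in the IAO basis and charges are IAO charges, at B3LYP-D3(BJ)/def2-SVP. At the saddle point C2-N4 has covered 69% of the way to its product bond order at the transition state, while N4-C5 has covered 29% of the way to its product bond order. The carbon frame shows a C5-C9 bond order of 1.18 and a C2-C9 bond order of 1.52. Averaged over the pair, the two forming and breaking bonds have made 49% of their change in bond order on average. As to the place of the saddle point on the path, the blind forecast that the transition state would be central holds: the transition state is central.

The energy remains. Throughout, energies are given in electronic energy at ωB97M-V/def2-TZVP//B3LYP-D3(BJ)/def2-SVP in the gas phase, unless something else is named, and a barrier is counted from the minimum at the reactant end of the path. The calculation finds a reaction energy in electronic energy between the minima at the two ends of the path at ωB97M-V/def2-TZVP//B3LYP-D3(BJ)/def2-SVP in the gas phase that comes to -2.5 kcal/mol. The climb to the four-membered saddle point comes out as a 67.6 kcal/mol barrier in electronic energy above the minimum at the reactant end of the path at ωB97M-V/def2-TZVP//B3LYP-D3(BJ)/def2-SVP in the gas phase. For this quantity, the blind forecast of 38.0 kcal/mol for the barrier in electronic energy above the minimum at the reactant end of the path at ωB97M-V/def2-TZVP//B3LYP-D3(BJ)/def2-SVP in the gas phase lies 29.6 kcal/mol under the calculated value.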